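What the forecaster could see was the pair of drawn structures, the list of bonds that change, and the statement of what was being asked; what it could not see was any energy, length or bond order from the calculation. The reactant is `[H]/N=C(/N)[N+:8](N)([O-:2])[C:6](N)=O`. In it the quaternary nitrogen N8 carries a formal positive charge and four substituents: an amino group, the carbon of an amidine-type unit, the oxide oxygen O2 with its formal negative charge, and the carbamoyl carbon C6. The product is `[H]/N=C(/N)[N:8](N)[O:2][C:6](N)=O`, in which N8 and O2 are drawn neutral and C6 is attached to O2. Two bonds are involved. C6-O2 forms, and N8-C6 breaks. The bond between N8 and O2 is kept on both sides, so the three reacting atoms close a ring of three at the transition state, and the carbamoyl group moves from one end of that retained bond to the other.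

From these structures the forecaster reasoned that the oxide oxygen should be a strong nucleophile placed directly beside the carbon it has to attack. It reasoned that C6 would be electrophilic, and that the usual amide-type support from N8 should be missing because the lone pair of N8 is used in the bond to oxygen. To the forecaster the N8-C6 bond should therefore be weak from the outset. The forecaster argued that cancelling the formal charges would make the step strongly exothermic. It reasoned further that a ring of three atoms should need little reorganization. The forecaster concluded that the barrier should be fairly low for a shift of this formal type, and that the transition state would be early. The forecaster pictured N8-C6 as only somewhat stretched at that point, while it expected C6-O2 to be still long and only partly made.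

The geometry can be examined on its own terms. The calculation places N8-C6 in the starting minimum as N8-C6 measuring 1.55 Å at the reactant end of the path, and the saddle point shows lengths of 1.73 Å for C6-O2 and 1.61 Å for N8-C6 at the transition state. For the bond being made, the end of its journey is C6-O2 measuring 1.38 Å at the product end of the path. The stationary point carries a single imaginary frequency of 472i cm-1, and the path runs in one stage.

How the electrons are distributed at the saddle point requires a convention: the charges are IAO charges and the bond orders are of Wiberg's kind, in the IAO basis, at B3LYP-D3(BJ)/def2-SVP. On that footing the calculation gives a C6-O2 bond order of 0.43 at the transition state and an N8-C6 bond order of 0.59. As a joint figure for the two bonds, on average the two forming and breaking bonds stand at 32% of their change in bond order. The charge on the oxide oxygen is -0.65 e on O2 at the reactant end of the path and -0.52 e on O2 at the transition state. For the nitrogen the calculation gives 0.26 e on N8 at the reactant end of the path and 0.17 e on N8 at the transition state.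

The energies come next, and they too need a convention: unless something else is named, an energy here is an electronic energy at ωB97M-V/def2-TZVP on geometries from B3LYP-D3(BJ)/def2-SVP in the gas phase, and a barrier is counted from the minimum at the reactant end of the path. The calculation gives a barrier of 13.7 kcal/mol in electronic energy above the minimum at the reactant end of the path at ωB97M-V/def2-TZVP//B3LYP-D3(BJ)/def2-SVP in the gas phase. For the balance between the two minima it gives a reaction energy of -25.8 kcal/mol in electronic energy between the minima at the two ends of the path at ωB97M-V/def2-TZVP//B3LYP-D3(BJ)/def2-SVP in the gas phase.

The items of the forecast can now be taken one at a time. On the position of the transition state: the blind forecast that the transition state would be early holds: the transition state is early. On the bond that breaks: the blind forecast of 1.68 Å for N8-C6 at the transition state came out 0.07 Å too long, which counts as a hit. On the bond that forms: the forecast of 1.95 Å for C6-O2 came out 0.22 Å too long. On the barrier: the blind forecast of 20.0 kcal/mol for the barrier in electronic energy above the minimum at the reactant end of the path at ωB97M-V/def2-TZVP//B3LYP-D3(BJ)/def2-SVP in the gas phase came out 6.3 kcal/mol too high.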